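Look at what sits at the reacting atoms as you read this drawing: `Fc1cc[n:9][c:2]([N:4]=[N+:8]=[N-:1])c1>>Fc1cc[n:9]2[n:1][n:8][n:4][c:2]2c1`. As drawn, from left to right, this step is an azide-tetrazole ring closure. What do you have on the left? A pyridine ring, six ring atoms with one nitrogen, N9. Its neighbour C2 bears the azide group, a chain of three nitrogens: N4 on the ring carbon, N8 in the middle with a formal positive charge, N1 at the end with a formal negative charge. Fluorine stands on the ring carbon opposite N9, and the remaining ring carbons bear hydrogen. What do you have on the right? A fused pair of rings with no formal charges: a five-membered ring of N9, N1, N8, N4 and C2, sharing C2 and N9 with the six-membered ring. Which bond is new? N9-N1 forms, joining the ring nitrogen to the end of the chain. N9 has two neighbours on the left and three on the right. And at C2? C2-N4, drawn single on the left, rises to a double bond on the right. The barriers told here are electronic energies, all at B3LYP-D3(BJ)/def2-SVP; the structures are the gas-phase ones throughout, and a solvent model is laid on them in single-point calculations; as its zero a barrier has the reactant at its lowest located minimum. For this step a barrier of 21.1 kcal/mol in the gas phase stands beside one of 20.3 kcal/mol in a conductor-like polarizable continuum model of toluene: a change of -0.8 kcal/mol. Taking the 414 counted steps of the class together, the median of the shifts is -0.6 kcal/mol, and -0.9 kcal/mol to -0.2 kcal/mol is the span of eight in ten; this step belongs to those counted and lies within that span. As for a further step of this class, the estimate of the barrier in the conductor-like model of toluene is the value in the gas phase less 0.6 kcal/mol; that estimate has a margin of 0.4 kcal/mol, the span's greatest distance from the median; such a margin leaves the continuum model's own error aside; at 0.4 kcal/mol the margin is over half of the median's 0.6 kcal/mol: the rule says which way the barrier shifts rather than how far. Carried out on this step, the rule gives 21.1 kcal/mol less 0.6 kcal/mol, that is 20.5 kcal/mol; the calculation in the conductor-like model of toluene gives 20.3 kcal/mol, a distance of 0.2 kcal/mol, inside the margin; had nothing been taken off, 0.8 kcal/mol would lie between the two.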